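`C[C:2]1=[C:8](c2ncco2)[CH2:5][C:7](=[O:1])[CH2:4]1`

C5-C7 and C4-C7 are the two bonds that have to break in `C[C:2]1=[C:8](c2ncco2)[CH2:5][C:7](=[O:1])[CH2:4]1>>C[C:2]([C:8](c1ncco1)=[CH2:5])=[CH2:4].[C-:7]#[O+:1]`. The step drawn here, read from left to right, is a cheletropic loss of carbon monoxide from a cyclic ketone to a diene. The reactant `C[C:2]1=[C:8](c2ncco2)[CH2:5][C:7](=[O:1])[CH2:4]1` is a five-membered carbocycle whose ring runs C2, C8, C5, C7, C4 and back to C2. C7 is the carbonyl carbon, double-bonded to O1, and its two ring neighbours, C5 and C4, are methylene carbons. The ring's one carbon-carbon double bond, C8-C2, lies opposite C7. C2 bears a methyl group. C8 bears an oxazole ring, attached through the ring carbon that lies between the nitrogen and the oxygen of that ring. C7 departs with O1 as carbon monoxide `[C-:7]#[O+:1]`, drawn with a formal negative charge on C7 and a formal positive charge on O1, and C7-O1 rises to a triple bond. In the diene `[CH2:4]=[C:2](C)[C:8](=[CH2:5])c1ncco1` the five-membered carbocycle is gone: C5-C8 and C2-C4 each rise to a double bond, with C5 and C4 as terminal methylene carbons, and C8-C2 drops to a single bond linking the two new double bonds. On geometries from B3LYP-D3(BJ)/def2-SVP throughout: electronic energies in the gas phase, with barriers from the reactant at its lowest located minimum. 56.8 kcal/mol at B3LYP-D3(BJ)/def2-SVP, 58.6 kcal/mol at ωB97M-V/def2-TZVP: this step's barrier moves by +1.8 kcal/mol between the two. Over 386 steps of the class, computed alike, that change has a median of +2.5 kcal/mol; its middle eight tenths run from +1.2 kcal/mol to +3.4 kcal/mol: this step lies inside that span. What carries over to a next step computed alike is the barrier at B3LYP-D3(BJ)/def2-SVP plus the class's median, with an allowance of 1.3 kcal/mol, as an estimate of the barrier at ωB97M-V/def2-TZVP: in the class itself that held for eight of ten or more of the steps. This step's own barriers, 56.8 kcal/mol at B3LYP-D3(BJ)/def2-SVP and 58.6 kcal/mol at ωB97M-V/def2-TZVP, differ by 1.8 kcal/mol; once the median is added the distance is 0.7 kcal/mol (the sum: 59.3 kcal/mol): within the allowance. This step belongs to the 386 steps counted.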